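Notes to self on this rearrangement, starting from the drawing. The reactant is `C[C:3](=O)[C@@H:4](O)/[C:7](C)=[CH:6]/O`. C4 is a carbinol carbon: it bears a hydroxyl group, the acetyl carbon C3 and the alkene carbon C7. C7 carries a methyl group and is double-bonded to C6, and C6 bears a hydroxyl group, so the alkene is an enol. C3 is a ketone carbon with its own methyl group. The product is `C[C:3](=O)[C:7]1(C)[C@@H:6](O)[C@@H:4]1O`, where C4, C6 and C7 make up a three-membered ring and the acetyl group sits on C7.

Bookkeeping of the bonds. C3-C7 forms. C4-C6 forms. C4-C3 breaks. C7-C6 drops to a single bond. So the acetyl group moves from C4 to its neighbour C7, and the small ring closes in the same step. The four reacting atoms C3, C4, C6 and C7 form a ring of four atoms at the transition state.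

What would one expect with only the drawing in hand? The forecaster reasoned that the hydroxyl group on C6 makes C7 the electron-rich end of the enol. It reasoned that C7 would attack the carbonyl carbon C3, which both share C4 as a neighbour. The forecaster thought that this would leave C6 electron-poor, to be captured by C4 as the acetyl carbon lets go. So the acyl transfer was expected to run before the ring closure, through a single transition state but in two recognisable phases. The forecaster judged that the transition state would lie about midway. With no charge and no catalyst to help, it expected a costly step and committed to a figure for it.

Now along the computed path. Conventions, said once: what follows is electronic energy at B3LYP-D3(BJ)/def2-SVP in the gas phase wherever nothing else is named, with each barrier counted from the minimum at the reactant end of the path; bond orders are Wiberg bond orders in the IAO basis and charges are IAO charges.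

The thing to look at near the start of the stretch is where C3 stands relative to its old partner C4 and its new partner C7: at 1% of the stretch of the path in which the bonds change the electronic energy at B3LYP-D3(BJ)/def2-SVP in the gas phase is 53.0 kcal/mol above the minimum at the reactant end of the path, with C4-C6 at 2.33 Å (bond order 0.07), C3-C7 at 2.06 Å (0.20), C4-C3 at 1.46 Å (1.01).

Next stop is the top of the profile. What to check there is all three distances again, and in particular how the two forming bonds compare with the one that breaks: at 57% of that stretch the energy is 80.2 kcal/mol, with C4-C6 at 1.90 Å (bond order 0.51), C3-C7 at 1.64 Å (0.73), C4-C3 at 1.58 Å (0.81).

The sequence of the two forming bonds: the blind forecast that C3-C7 would change before C4-C6 along the path holds: along the path C4-C6 lags behind C3-C7. For the breaking bond, along the path C4-C3 lags behind C4-C6.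

How the changes are spread over the path is the next question. The blind forecast that the path would run in two stages does not hold: along the path the bonds change in one stage.

As for where the saddle point sits, the forecast that the transition state would be central holds: judged by how far the bond changes have come, the transition state is central.

Height of the step. The path tops out as an 80.2 kcal/mol barrier in electronic energy above the minimum at the reactant end of the path at B3LYP-D3(BJ)/def2-SVP in the gas phase. A single-point check on the same geometries yields a 78.1 kcal/mol barrier in electronic energy above the minimum at the reactant end of the path at ωB97M-V/def2-TZVP//B3LYP-D3(BJ)/def2-SVP in the gas phase. On the number itself, the blind forecast of 38.0 kcal/mol for the barrier in electronic energy above the minimum at the reactant end of the path at B3LYP-D3(BJ)/def2-SVP in the gas phase was 42.2 kcal/mol too low.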